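The bonds to make and break, by their labels, all sit in `C[C:6](O[C:3](O)=[O:9])=[C:1]=O>>C[C:6]12O[C:3]1(O)[O:9][C:1]2=O`. What changes in this step is this: a carbon-carbon bond forms, a carbon-oxygen bond forms, a carbon-carbon double bond becomes a single bond and a carbon-oxygen double bond becomes a single bond; the class of this step holds steps that start from one molecule, taken from a public data set and computed anew, that share one pattern of such changes with it. The class takes in which changing bonds share an atom and leaves out all else in a structure; in size the members go up to 9 non-hydrogen atoms. Two bonds have to be made, C3-C6 and C1-O9, and nothing breaks outright: C6-C1 drops to a single bond and C3-O9 drops to a single bond. The reactant is one open-chain molecule, a ketene. C1 is the central carbon of the cumulated unit, double-bonded to C6 on one side and to its own carbonyl oxygen on the other. C6 is the substituted ketene end and bears a methyl group and an oxygen. That oxygen links C6 to C3, the carbon of a carbonic acid half ester, and C3 also bears a hydroxyl group and the carbonyl oxygen O9. At the saddle point C1, C3, C6 and O9 make a ring of four atoms. The product is a fused bicycle: the new C3-C6 bond closes a three-membered ring with the linking oxygen, and the new C1-O9 bond closes a four-membered lactone ring that shares that edge. C3 now bears three oxygens and C6, and C6 bears the methyl group, the linking oxygen, C3 and C1. On geometries from B3LYP-D3(BJ)/def2-SVP throughout: electronic energies in the gas phase, with barriers from the minimum at the reactant end of the path. The barrier of this step: 46.2 kcal/mol at M06-2X/def2-TZVP; 45.5 kcal/mol at ωB97M-V/def2-TZVP; the move, -0.7 kcal/mol. The class's own record, 118 steps computed alike: a median move of -1.8 kcal/mol, eight of ten from -2.7 kcal/mol to -0.7 kcal/mol: this step lies at the upper edge of that span. With the median of the class added, the barrier at M06-2X/def2-TZVP met the one at ωB97M-V/def2-TZVP within 1.1 kcal/mol in eight of ten or more of the counted steps; the same sum and allowance serve for a next step computed alike. 0.7 kcal/mol is this step's miss with nothing added, 1.1 kcal/mol its miss with the median added (46.2 kcal/mol gives 44.4 kcal/mol, against 45.5 kcal/mol at ωB97M-V/def2-TZVP); the second is within the allowance; here the barrier at M06-2X/def2-TZVP taken as it is lies nearer than the sum. This step belongs to the 118 steps counted.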